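A: On seeing `C/[C:1]([CH3:7])=[CH:4]/[CH:8]=[N:2]/C(F)F>>C[C:1](=[CH2:7])/[CH:4]=[CH:8]\[NH:2]C(F)F`, the forecaster thought of H7 travelling along a conjugated chain from C7 to N2.

B: Read me that chain as drawn, atom by atom.

A: C7 is a methyl carbon on C1. C1 is double bonded to C4, C4 is joined to C8, C8 is double bonded to N2, and N2 carries the difluoromethyl group. H7-N2 forms and H7-C7 breaks. In the same step C7-C1 rises to a double bond, C4-C8 rises to a double bond, C1-C4 drops to a single bond and C8-N2 drops to a single bond. The product side therefore shows a terminal methylene at C7 and a nitrogen bearing H7 beside its difluoromethyl group.

A: As drawn, from left to right, this step is a [1,5] sigmatropic shift of hydrogen from a methyl group, cis to the imine carbon and facing the lone pair of nitrogen, to the nitrogen of a 1-azadiene, giving a dienamine.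

B: What did the forecaster make of the height of the barrier?

A: It reasoned that H7 has to bridge two atoms standing apart in the reactant. It mistook the methyl carbon-hydrogen bond, which is in fact allylic, for a strong, unactivated one, and thought that breaking it should weigh on the barrier as well.

B: Was anything expected to pull the other way?

A: The forecaster argued that the imine nitrogen should lower the barrier somewhat, since its lone pair and electronegativity would stabilise the hydrogen in transit. It expected the difluoromethyl group to cancel part of that advantage by pulling electron density away from nitrogen. The forecaster judged that the dienamine should be slightly less stable than the conjugated imine, with a carbon-nitrogen double bond traded for a carbon-carbon one.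

B: And the geometry at the saddle point?

A: The forecaster pictured H7 roughly midway, with both partial bonds stretched. It reasoned that a mildly uphill step and an intrinsically shorter nitrogen-hydrogen bond should leave H7-C7 slightly longer than H7-N2. It guessed a central transition state.

B: Turn to the calculation, then, and begin with the climb.

A: What follows is free energy (harmonic, 1 M) at B3LYP-D3(BJ)/def2-TZVP on geometries from B3LYP-D3(BJ)/def2-SVP in the gas phase, with each barrier counted from the minimum at the reactant end of the path, wherever nothing else is named. The barrier in free energy (harmonic, 1 M) above the minimum at the reactant end of the path in the gas phase, always with the saddle point and the minima on both sides as optimised at B3LYP-D3(BJ)/def2-SVP, comes to 23.2 kcal/mol at B3LYP-D3(BJ)/def2-SVP, 26.2 kcal/mol at M06-2X/6-311+G(d,p), 28.2 kcal/mol at M06-2X/6-31G(d), 26.2 kcal/mol at ωB97X-D/6-311+G(d,p) and 25.0 kcal/mol at B3LYP-D3(BJ)/def2-TZVP. The blind forecast of 32.0 kcal/mol for the barrier in free energy (harmonic, 1 M) above the minimum at the reactant end of the path at B3LYP-D3(BJ)/def2-TZVP//B3LYP-D3(BJ)/def2-SVP in the gas phase proved 7.0 kcal/mol too high.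

B: What lies at the far end of the path?

A: The step carries a reaction energy of 2.9 kcal/mol in free energy (harmonic, 1 M) between the minima at the two ends of the path at B3LYP-D3(BJ)/def2-TZVP//B3LYP-D3(BJ)/def2-SVP in the gas phase.

B: And with a continuum medium around the molecule?

A: Going from the gas phase to a conductor-like polarizable continuum model of acetonitrile at B3LYP-D3(BJ)/def2-SVP, in electronic energy, raises the barrier, counted from the reactant at its lowest located minimum, by 1.1 kcal/mol. Going from the gas phase to the SMD (solvation model based on density) continuum model of toluene at B3LYP-D3(BJ)/def2-SVP, in electronic energy, moves the barrier, counted from the reactant at its lowest located minimum, by 0.2 kcal/mol: the two values count as about the same.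

B: Now the two bonds to H7. How long is H7-N2 at the saddle point?

A: For scale, the calculation has H7-N2 at 1.02 Å at the product end of the path, set beside H7-N2 at 1.33 Å at the transition state. The forecast of 1.33 Å for H7-N2 proved exactly right, which counts as a hit.

B: And H7-C7?

A: That bond runs from H7-C7 at 1.10 Å at the reactant end of the path to H7-C7 at 1.40 Å at the transition state. The forecast of 1.38 Å for H7-C7 proved 0.02 Å too short, which counts as a hit.

B: How far have the bonds come at that point?

A: By bond order is meant the Wiberg bond order in the IAO basis, by charge the IAO charge, at B3LYP-D3(BJ)/def2-SVP. The optimised structure carries an H7-N2 bond order of 0.44 at the transition state and an H7-C7 bond order of 0.43. Along the chain stand a C7-C1 bond order of 1.36 and a C4-C8 bond order of 1.41. Beside them come a C1-C4 bond order of 1.39 and a C8-N2 bond order of 1.44. H7-N2 has made 50% of its change in bond order, and H7-C7 has made 54% of its change in bond order. The two forming and breaking bonds have made 52% of their change in bond order on average. H7-C7 and H7-N2 are about equally far along at the transition state, with a synchronicity of 0.96 at the transition state.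

B: And the path as a whole, with the look of its saddle point?

A: The path has a single stage. The blind forecast that the transition state would be central holds: this is a central transition state.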